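A: Take the drawn step, `c12c(n(C)cc(C(N[C@@H](c3ccc(cc3)Cl)C)=O)c1=O)ccc[n:2]2.C([CH2:6][Br:9])=C>>c1c(Cl)ccc(c1)[C@@H](C)NC(=O)c1cn(c2ccc[n+:2]([CH2:6]C=C)c2c1=O)C.[Br-:9]`. N2 is a ring nitrogen with two ring neighbours, and one of them is a fusion carbon joined to the ring carbonyl carbon. C6 is a methylene carbon that carries Br9 and a vinyl group.

B: And what has to change?

A: N2-C6 forms and C6-Br9 breaks. In the product N2 carries a formal positive charge and Br9 stands as bromide.

B: How would you class that?

A: As drawn, the step is an SN2 attack on an alkyl halide by the ring nitrogen of a pyridine-type ring.

B: What would one expect from these groups?

A: The forecaster reasoned that charge separation would be costly. The forecaster argued that the vinyl group should lower the barrier and that bromide should leave readily.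

B: And the ring carbonyl?

A: The forecaster expected repulsion from its oxygen toward C6 and Br9. The forecaster thought the polarisable, dipolar substrate should help stabilise the charged transition state. The forecaster concluded that these effects would roughly cancel. The forecaster also expected a late transition state with a stretched carbon-bromine bond and a moderately advanced N2-C6 bond.

B: What does the transition state look like in the calculation?

A: Both geometries and energies were obtained with the neural network potential OrbMol v2. The scale is gas-phase electronic energy, from the separate molecules, unless noted. The computed saddle point shows lengths of 1.85 Å for N2-C6 and 2.67 Å for C6-Br9 at the saddle.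

B: What are the reference lengths on either side?

A: The reactant side shows C6-Br9 measuring 1.96 Å in the path's first minimum, and the product side shows N2-C6 at 1.49 Å at the path's product end. For the forming bond, the blind guess of 2.02 Å for N2-C6 at the transition state came out 0.17 Å too long. The guess of 2.48 Å for C6-Br9 proved 0.19 Å too short.

B: How far has each bond changed at the transition state?

A: Charges and Wiberg bond orders were taken from GFN2-xTB. The computation yields N2-C6 with a bond order of 0.53 in the transition structure and C6-Br9 with a bond order of 0.27.

B: Which molecule gives electrons?

A: The substrate has given up charge at the transition state, and the allyl bromide has taken up charge at the transition state.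

B: How large is the barrier?

A: The step carries a 29.6 kcal/mol barrier. The blind guess of 18.0 kcal/mol for the barrier ended up 11.6 kcal/mol too low. The path started from a single initial conformer. The potential approximates ωB97M-V in def2-TZVPD.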